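I start with what is drawn. The reactant is `C=[C:1]1[C:6](C)=[C:7](O)O[CH2:3]1`. It is a ring of five atoms: C1, C6, C7, an oxygen and C3. C1 carries a methylene group outside the ring. C6 carries a methyl group. C7 carries a hydroxy group and is joined to the ring oxygen. C3 is a methylene unit between that oxygen and C1.

Now the product, `C=[C:1]=[C:6](C)[C@@:7]1(O)O[CH2:3]1`. I go through the bonds one by one. C3-C1 breaks. C3-C7 forms. C3 keeps its oxygen, and that oxygen keeps C7, so a ring of three atoms closes. C7-C6 drops to a single bond. C6-C1 rises to a double bond. C1 still holds its outer methylene group, so two double bonds meet at C1. The reacting atoms C1, C6, C7 and C3 make a ring of four at the saddle point.

What would one expect from this alone? The forecaster reasoned that a saturated carbon moving across three atoms could not keep good overlap with both ends at once. It reasoned that the two ends would be kept apart by the ring and that the small ring and the cumulated double bonds of the product would both cost energy. The barrier should therefore be very high. The forecaster pictured a saddle point with the old bond almost gone and the new contact still long, and it expected that saddle point to be late. Breaking should come before making, in the forecaster's view. The forecaster thought the path would linger past the saddle until the small ring closed, so it expected two stages through one transition state.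

Now I walk the path. I need conventions. For energies: unless something else is named, an energy here is an electronic energy at B3LYP-D3(BJ)/def2-SVP in the gas phase, and a barrier is counted from the minimum at the reactant end of the path. For the bonds: by bond order is meant the Wiberg bond order in the IAO basis, by charge the IAO charge.

I look at C3 around the middle of the stretch, with both of its partners in view. 52% into the stretch of the path in which the bonds change, the electronic energy at B3LYP-D3(BJ)/def2-SVP in the gas phase stands at 88.6 kcal/mol above the minimum at the reactant end of the path; C3-C7 is 1.97 Å long (bond order 0.31), C3-C1 is 2.29 Å long (0.44).

Where is the top? In the calculation, the transition state lies at 62% of the stretch of the path in which the bonds change. How high is it? At the geometry's own level the climb is a barrier in electronic energy above the minimum at the reactant end of the path at B3LYP-D3(BJ)/def2-SVP in the gas phase that comes to 91.3 kcal/mol. A single-point energy on the same geometry yields a barrier in electronic energy above the minimum at the reactant end of the path at ωB97M-V/def2-TZVP//B3LYP-D3(BJ)/def2-SVP in the gas phase that comes to 92.3 kcal/mol. On the height, the blind forecast of 58.0 kcal/mol for the barrier in electronic energy above the minimum at the reactant end of the path at B3LYP-D3(BJ)/def2-SVP in the gas phase lies 33.3 kcal/mol under the calculated value.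

How do the two bonds at C3 stand at the top? C3-C1 is further along than C3-C7 at the transition state. Along the stretch as a whole, C3-C1 reaches half of its change at 48% of the stretch of the path in which the bonds change, and C3-C7 reaches half of its change at 63% of that stretch. As to the sequence, the blind forecast that C3-C1 would change before C3-C7 along the path has the numbers leaning in its favour: they put C3-C1 ahead, though not by enough on every measure for a firm call.

Next, the place of the saddle point. The forecast that the transition state would be late does not hold: judged by how far the bond changes have come, the transition state is central.

Then I go to the end of the stretch and look at the small ring. 99% into the stretch of the path in which the bonds change, the electronic energy at B3LYP-D3(BJ)/def2-SVP in the gas phase stands at 65.2 kcal/mol above the minimum at the reactant end of the path; C3-C7 is 1.59 Å long (bond order 0.89), C3-C1 is 2.58 Å long (0.02).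

One question is left, the form of the path. Concerning that form, the blind forecast that the path would run in two stages does not hold: the path has a single stage.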